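Start with the ring of atoms in which the bonds change: the reacting atoms form a ring of five. Three of them come from `Br[C:4]#[N+:8][O-:9]`: C4, which carries the bromine, then N8 and O9. The other two come from `C[C:1](c1ccc(C(F)(F)F)cc1)=[CH2:5]`: C1, which carries the methyl group and the aromatic ring with its trifluoromethyl group, and C5, the methylene end.

What can you read off these drawings? Each partner offers two atoms, C4 and O9 on the one side, C1 and C5 on the other, and there are two ways to pair them. On the substituted carbon at carbon path, drawn as `Br[C:4]#[N+:8][O-:9].C[C:1](c1ccc(C(F)(F)F)cc1)=[CH2:5]>>C[C@:1]1(c2ccc(C(F)(F)F)cc2)[C:4](Br)=[N:8][O:9][CH2:5]1`, C4-C1 forms and O9-C5 forms. On the substituted carbon at oxygen path, drawn as `Br[C:4]#[N+:8][O-:9].C[C:1](c1ccc(C(F)(F)F)cc1)=[CH2:5]>>C[C@:1]1(c2ccc(C(F)(F)F)cc2)[O:9][N:8]=[C:4](Br)[CH2:5]1`, C4-C5 forms and O9-C1 forms. The names tell you where C1 lands: on the carbon C4 in the one product, on the oxygen O9 in the other. Either way, C1-C5 drops to a single bond and C4-N8 drops to a double bond.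

Two questions are open, and you should keep them apart. How long are the new bonds at each transition state? And how high is each barrier?

Take the pairing of C1 with C4. The optimised structure has lengths of 2.28 Å for C4-C1 and 2.28 Å for O9-C5 at the transition state of the substituted carbon at carbon path. Now pair C5 with C4 and C1 with O9. Here the computed geometry shows lengths of 2.25 Å for C4-C5 and 2.57 Å for O9-C1 at the transition state of the substituted carbon at oxygen path.

And the energies? Unless something else is named, barriers are counted from the separated molecules and given in electronic energy, in the gas phase, at ωB97M-V/def2-TZVP//B3LYP-D3(BJ)/def2-SVP. In the calculation, from the substituted carbon at oxygen path to the substituted carbon at carbon path the barrier in electronic energy above the separated molecules at ωB97M-V/def2-TZVP//B3LYP-D3(BJ)/def2-SVP in the gas phase goes up by 1.8 kcal/mol, from 8.8 kcal/mol to 10.6 kcal/mol. With that gap in hand, the substituted carbon at oxygen path is favoured over the substituted carbon at carbon path, of the paths computed.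

What sets the two transition states apart? You need a convention for this part: by bond order is meant the Wiberg bond order in the IAO basis, by charge the IAO charge, at B3LYP-D3(BJ)/def2-SVP. Where do the two saddle points stand along their paths? As for position, the transition state is early in both paths. Next, look at the atoms of the ring, one pair at a time. For the atoms of the other partner, the two paths are about the same in the charge on C4 and the charge on O9, all at the transition state.

What about the two carbons of the old double bond? With C1 bonding to C4, the calculation puts 0.00 e on C1 at the transition state of the substituted carbon at carbon path and -0.24 e on C5. With C1 bonding to O9, the structure carries 0.05 e on C1 at the transition state of the substituted carbon at oxygen path and -0.29 e on C5.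

What do the two products come to, measured against the starting molecules? The reaction energy in electronic energy between the separate, relaxed molecules of the two sides at ωB97M-V/def2-TZVP//B3LYP-D3(BJ)/def2-SVP in the gas phase on the substituted carbon at oxygen path, -59.0 kcal/mol, is lower than that on the substituted carbon at carbon path, -54.7 kcal/mol.

One last question for you: how do the two barriers look with the method used for the geometries? The barrier in electronic energy above the separated molecules at B3LYP-D3(BJ)/def2-SVP in the gas phase on the substituted carbon at carbon path, 5.7 kcal/mol, is higher than that on the substituted carbon at oxygen path, 3.3 kcal/mol.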